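`C[CH:3]=[O:9]` and `C=[C:1]=[O:8]` are the starting structures of the first reaction, and `[H]/N=[C:10]1/C[C:4]1(N=C)[OH:7]` and `[CH2:11]=[CH2:12]` are those of the second reaction. The first reaction pairs an aldehyde with a ketene. The aldehyde is acetaldehyde: C3 carries a methyl group and a hydrogen and is double-bonded to O9. The ketene is the parent ketene: a methylene end is double-bonded to C1, and C1 is double-bonded to O8, which leaves C1 with two double bonds and no hydrogen. The hydrogens of the aldehyde sit on the methyl group and on C3; those of the ketene sit on the methylene end.

The second reaction pairs ethene, whose carbons C11 and C12 share a double bond, with a ring compound. Its ring has three carbon atoms: C4, C10 and an unlabelled methylene carbon between them. C10 bears an imine group, a nitrogen with one hydrogen that is double-bonded to C10. C4 bears two groups: the hydroxyl group made of O7 and H7, and a nitrogen that is double-bonded to a methylene end. The hydrogens of this ring compound sit on the imine nitrogen, on O7, on the ring methylene and on the methylene end; those of ethene sit on C11 and C12.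

In the aldehyde and the ketene, two bonds form. C3-O8 joins the aldehyde carbon to the ketene oxygen, and O9-C1 joins the aldehyde oxygen to the ketene carbon. C3-O9 drops to a single bond, and C1-O8 drops to a single bond. What stands at the end is `C=[C:1]1[O:8][CH:3](C)[O:9]1`, a ring of four atoms in the order C1, O8, C3, O9, with carbon and oxygen alternating. C3 now bears two oxygens, its methyl group and its hydrogen. C1 bears the same two oxygens and keeps its double bond to the methylene end, which now lies outside the ring. The reacting atoms C1, O8, C3 and O9 form a ring of four atoms at the saddle point as well.

In ethene and the ring compound, C12-C10 forms and C11-H7 forms, while O7-H7 breaks and C4-C10 breaks. C4-O7 rises to a double bond, and C12-C11 drops to a single bond. H7 thus moves from O7 to C11, and C10 exchanges its ring neighbour C4 for C12. The three-membered ring opens, and what stands at the end is `[H]/N=[C:10](/C[C:4](N=C)=[O:7])[CH2:12][CH3:11]`, an open chain. C10 still carries the imine group and now also an ethyl group built from C12 and C11. The former ring methylene links C10 to C4, and C4 is a carbonyl carbon with O7 as its oxygen, next to the nitrogen with its methylene end. The reacting atoms H7, O7, C4, C10, C12 and C11 form a ring of six atoms at the saddle point.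

Side by side, the two drawings run in opposite directions. The first reaction builds a ring that was absent at the start, and the second reaction opens a ring that was present. The first reaction's drawing ends with neither of its two carbon-oxygen double bonds, and the second reaction's ends with one where a hydroxyl group stood. The carbon-carbon double bond of the ketene stands unchanged in the product, whereas that of ethene is gone. In each drawing, two bonds form. Nitrogen appears in the second reaction alone, with both of its carbon-nitrogen double bonds drawn on each side; the atoms of the first reaction are carbon, hydrogen and oxygen.

With both drawings in view, in the second reaction a hydrogen is among the atoms whose bonds form or break, in the first reaction none is; both start from two molecules and end as one; the two are paired because their electronic barriers lie within 5.0 kcal/mol, their heavy atoms within three, they share no molecule and are not of one class.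

The level is ωB97M-V/def2-TZVP on geometries from B3LYP-D3(BJ)/def2-SVP in the gas phase throughout; each barrier is counted from the separated molecules. Temperature 298.15 K; zero-point and thermal terms from a frequency calculation at B3LYP-D3(BJ)/def2-SVP. For the first reaction, in kcal/mol: 39.1 in electronic energy, 41.8 with zero-point energy, 40.5 as an enthalpy, 53.0 as a free energy (harmonic, 1 atm), 51.4 as a free energy (low modes after Grimme, 1 M). The second reaction's barrier in kcal/mol: electronic energy 39.8; with zero-point energy 38.3; enthalpy 37.4; free energy (harmonic, 1 atm) 49.1; free energy (low modes after Grimme, 1 M) 47.5. At 298.15 K a move of the standard state from 1 atm to 1 M takes 1.9 kcal/mol (RT ln 24.46) off both free-energy barriers: two molecules become one saddle point in each reaction. What is left of the last step once the standard state is set aside, about +0.2 in the first reaction and about +0.3 kcal/mol in the second, is the low modes' treatment after Grimme.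

The two barriers, within 1.0 kcal/mol of each other in electronic energy, lie 3.9 kcal/mol apart in free energy (low modes after Grimme, 1 M), the first reaction's the higher. Zero-point energy changes the first reaction's barrier less the second's by +4.2, the step to enthalpy by -0.4, the step to free energy by +0.8 and the last step by 0.0 kcal/mol: +4.6 kcal/mol in all, from -0.7 kcal/mol in electronic energy to +3.9 kcal/mol in free energy (low modes after Grimme, 1 M); a plus raises the first reaction's barrier against the second's. The largest of the four parts is that of zero-point energy; among pairs of this kind (a hydrogen at the changing bonds in one reaction alone; both from two molecules to one) chosen as this one is, computed alike, in which one step leads at all, it is that step in 57 of every 100. Adding zero-point energy moves the second reaction's barrier by -1.5 and the first reaction's by +2.7 kcal/mol: the second reaction's step is the lower.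

In the drawing of the second reaction, O7-H7 breaks at the hydroxyl group on the ring carbon C4. The drawings show six bonds to hydrogen at the start of the first reaction and ten at the start of the second. Above 2,500 cm-1 the first reaction has six modes in the two separate molecules and six at the saddle point, the second ten and nine; in both the first count equals the number of bonds to hydrogen atoms; the second reaction has one such mode fewer at its saddle point and one bond to hydrogen that breaks, O7-H7; the first reaction has none fewer and none that breaks. The modes above 2,500 cm-1 move the first reaction's barrier by +0.5 and the second's by -5.6 kcal/mol: the second reaction's part is the lower; all other modes together move the first's by +2.2 and the second's by +4.1 kcal/mol. In this pair, as in 67 of 100 of its kind, the lower zero-point step is that of the reaction with a hydrogen among the atoms whose bonds form or break; here every pair of the kind is counted, whichever step leads, and only the two zero-point steps are compared. The modes above 2,500 cm-1 are the stretches of the bonds to hydrogen; in the second reaction the hydrogen whose bond breaks has no such stretch at the saddle point, and that stretch's zero-point energy comes off the barrier; of the gap of 6.1 kcal/mol that the modes above 2,500 cm-1 put between the two zero-point steps, all other modes together close 1.9 kcal/mol again.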